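`COC(=O)[N-:6]/[N+:1](C)=[N:5]/C.FC(F)[C:8]#[CH:3]`

Three nitrogens stand in a row on one side of the drawing. N6 bears the methoxycarbonyl group and a negative formal charge. N1, in the middle, bears a methyl group and a positive formal charge. N5 bears a methyl group and is double-bonded to N1. On the alkyne, C8 bears the difluoromethyl group and C3 bears a hydrogen. The reaction as drawn is `COC(=O)[N-:6]/[N+:1](C)=[N:5]/C.FC(F)[C:8]#[CH:3]>>COC(=O)[N:6]1[N:1](C)[N:5](C)[CH:3]=[C:8]1C(F)F`.

As drawn, from left to right, this step is a 1,3-dipolar cycloaddition of an azimine to an alkyne.

Which bonds have to change? N5 meets C3 and N6 meets C8, and N5-C3 and N6-C8 are the two new bonds. N5-N1 drops to a single bond. C3-C8 is drawn as a triple bond on the left and as a double bond on the right. The product holds a ring of five atoms: N6, N1, N5, C3 and C8.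

The saddle point and the minima on both sides were optimised at B3LYP-D3(BJ)/def2-SVP. Every other level in this text is a single point on those structures. Two questions are open: how high is the barrier of this step, and what number does each level give for it?

Unless something else is named, an energy here is an electronic energy at B3LYP-D3(BJ)/def2-SVP in the gas phase, and a barrier is counted from the separated molecules. The calculation finds a barrier in electronic energy above the separated molecules at B3LYP-D3(BJ)/def2-SVP in the gas phase that comes to 1.2 kcal/mol.

What happens to the count when its starting point is the pair of partners already lying side by side? This step then has a barrier in electronic energy above the complex of the two partners at B3LYP-D3(BJ)/def2-SVP in the gas phase that comes to 12.6 kcal/mol. Counted from the complex of the two partners the barrier in electronic energy at B3LYP-D3(BJ)/def2-SVP in the gas phase is 11.4 kcal/mol higher than counted from the separated molecules. The depth of the complex is no sharp number here: in a double-zeta basis close partners borrow each other's basis functions, and that lowers both the complex and the transition state by a few kcal/mol against the separated molecules.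

How do the two ends of the step lie against each other? The optimised structures come with a -70.0 kcal/mol reaction energy in electronic energy between the separate, relaxed molecules of the two sides at B3LYP-D3(BJ)/def2-SVP in the gas phase.

Now the other levels, one at a time. The next one keeps the basis set of the geometry's level and changes the functional. On those geometries the step has a barrier in electronic energy above the separated molecules at ωB97X-D/def2-SVP//B3LYP-D3(BJ)/def2-SVP in the gas phase that comes to 4.3 kcal/mol. In electronic energy in the gas phase, the change from B3LYP-D3(BJ)/def2-SVP to ωB97X-D/def2-SVP//B3LYP-D3(BJ)/def2-SVP raises the barrier, counted from the separated molecules, by 3.1 kcal/mol. What does it give for the two ends of the step? Here the step comes with a -76.3 kcal/mol reaction energy in electronic energy between the separate, relaxed molecules of the two sides at ωB97X-D/def2-SVP//B3LYP-D3(BJ)/def2-SVP in the gas phase.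

The last level keeps that functional and changes the basis set. What barrier does it give for this saddle point? On the same geometries the answer is a barrier in electronic energy above the separated molecules at ωB97X-D/6-311+G(d,p)//B3LYP-D3(BJ)/def2-SVP in the gas phase that comes to 7.1 kcal/mol. In electronic energy in the gas phase, the change from B3LYP-D3(BJ)/def2-SVP to ωB97X-D/6-311+G(d,p)//B3LYP-D3(BJ)/def2-SVP raises the barrier, counted from the separated molecules, by 5.9 kcal/mol. For the two ends of the step, the calculation arrives at a -68.2 kcal/mol reaction energy in electronic energy between the separate, relaxed molecules of the two sides at ωB97X-D/6-311+G(d,p)//B3LYP-D3(BJ)/def2-SVP in the gas phase.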